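Which groups sit on the reacting atoms? The reactant is `O=[C:3]1[CH2:9][C@@:7](C2OCCO2)(C(F)(F)F)[O:8]1`, and its core is a four-membered ring of three carbons and one oxygen. C3 is the carbonyl carbon: it carries a doubly bonded oxygen outside the ring and has O8 and C9 as its ring neighbours. C9 is a methylene carbon with two hydrogens. C7 bears no hydrogen: besides O8 and C9 it holds a trifluoromethyl group and a five-membered acetal ring, attached through the carbon that stands between that ring's two oxygens. C7 is thus a stereocentre.

What does the four-membered ring become? The step as drawn is `O=[C:3]1[CH2:9][C@@:7](C2OCCO2)(C(F)(F)F)[O:8]1>>O=[C:3]=[O:8].FC(F)(F)[C:7](C1OCCO1)=[CH2:9]`. The ring comes apart into two molecules, carbon dioxide and an alkene. Its four atoms divide into two pairs: C3 and O8 leave with the carbonyl oxygen as carbon dioxide, and C7 and C9 remain as the two alkene carbons.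

Which bonds change? Two bonds break: C9-C3 breaks and C7-O8 breaks. These two lie opposite each other in the ring. The other two ring bonds stay and change their order: C9-C7 rises to a double bond, and O8-C3 rises to a double bond. C3 ends with two double bonds to oxygen. No pair of atoms that stood apart in the reactant becomes bonded.

What happens to the groups on C7? The trifluoromethyl group and the acetal ring stay attached to C7 and reappear at one end of the double bond in `[CH2:9]=[C:7](C1OCCO1)C(F)(F)F`, with the methylene group at the other end. No bond inside either group changes. C7 has three neighbours there, so the stereocentre is gone.

How high is the path that links these structures?

Each number in a solvent rests on single points at the gas-phase geometries, in electronic energy at B3LYP-D3(BJ)/def2-SVP, and is set against the gas phase; the barrier is counted from the minimum at the reactant end of the path; up to 0.5 kcal/mol counts as about the same. The calculation finds a barrier of 41.9 kcal/mol in the gas phase for this fragmentation. In the conductor-like model acetonitrile lowers the barrier by 0.1 kcal/mol and toluene leaves it unchanged to the tenth of a kcal/mol: both count as about the same as in the gas phase. In SMD acetonitrile raises the barrier by 0.1 kcal/mol and toluene raises it by 0.1 kcal/mol: both count as about the same as in the gas phase. The conductor-like model and SMD lie within 0.5 kcal/mol of each other in the barrier, for each solvent.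

The charges are IAO charges. The labelled atoms are the carbonyl carbon C3, the ring oxygen O8, C7 with its trifluoromethyl group and acetal ring, and the methylene carbon C9; at them C9-C3 breaks, C7-O8 breaks, C9-C7 rises to a double bond and O8-C3 rises to a double bond. At the transition state the labelled atoms bear 0.25 e more charge, signs aside, than at the reactant end of the path. Of every 100 steps computed alike whose labelled atoms bear over 0.10 e more charge, signs aside, at the transition state, acetonitrile in the conductor-like model lowers the barrier in 64, leaves it about the same in 20 and raises it in 16: this step is one of the 20 with about the same barrier; in SMD acetonitrile leaves this step's barrier about the same.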